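Which bonds does the step `CC(C)(c1ccco1)[C:4]#[CH:8].C[S:1][OH:7]>>CC(C)(c1ccco1)[C:4](=[CH2:8])[S@@:1](C)=[O:7]` make and break, and where does it stand in its class?

C8-H7 and C4-S1 are the bonds to make, and O7-H7 is the bond to break. The step drawn here, read from left to right, is a syn addition of a sulfenic acid to an alkyne over five centres, giving the vinyl sulfoxide.

On the left stands the alkyne `[CH:8]#[C:4]C(C)(C)c1ccco1`, which is terminal: C8 carries one hydrogen and a triple bond to C4. The other partner of C4 is a carbon bearing two methyl groups and a furan ring, joined through the ring carbon next to the ring oxygen. Beside it stands the sulfenic acid `C[S:1][OH:7]`, in which S1 carries a methyl group and O7, and O7 carries H7. On the right stands the vinyl sulfoxide `[CH2:8]=[C:4]([S@@:1](C)=[O:7])C(C)(C)c1ccco1`. H7 passes from O7 to C8, and C8 ends up with two hydrogens as a methylene end. C8-C4, drawn triple in the alkyne, is drawn double here. C4 now has S1 as a neighbour, in addition to C8 and the carbon with the two methyl groups, and it carries no hydrogen. S1 holds its methyl group, C4 and O7, and it is drawn with a defined configuration. O7 has no hydrogen in the product, and the sulfur-oxygen bond, drawn single in the acid, is drawn double.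

A reaction energy is the difference between the separate, relaxed molecules of the two sides; the comparison is of electronic energies in the gas phase; the two levels differ in how the energy is computed, not in the structures: the geometries are those of B3LYP-D3(BJ)/def2-SVP. For this step the calculation gives a reaction energy of -17.5 kcal/mol at B3LYP/def2-SVP and of -28.1 kcal/mol at B3LYP-D3(BJ)/def2-SVP; the shift is -10.6 kcal/mol. For this class (289 counted steps), the median shift is -7.2 kcal/mol, with eight of ten between -9.7 kcal/mol and -5.6 kcal/mol; this step, one of those counted, lies under that span. For a further step in this class, the estimate of the reaction energy at B3LYP-D3(BJ)/def2-SVP is the value at B3LYP/def2-SVP less 7.2 kcal/mol, usually to within 2.5 kcal/mol, that span's farthest reach from its median; it is the shift's spread that the margin measures: how near either level comes to the true value is another matter. For this step the rule yields -17.5 kcal/mol less 7.2 kcal/mol, that is -24.7 kcal/mol; at B3LYP-D3(BJ)/def2-SVP the calculation gives -28.1 kcal/mol, a gap of 3.4 kcal/mol, outside the margin.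

How often such an estimate holds was counted on some computed cases of the class; for further cases it may hold less often.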